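I read a reaction like this the way I read any drawing on a bench notebook page: what is attached to what. The ketene `CC[C:4](C)=[C:7]=O` carries an ethyl group and a methyl group on C4, and C4 is double-bonded to C7, the carbon that holds the ketene oxygen. The aldehyde `[O:8]=[CH:1]c1cc(F)cc(F)c1` has a hydrogen and a benzene ring with two fluorines on C1, and O8 is the carbonyl oxygen on that same carbon. With the reacting atoms labelled, the step is drawn as `CC[C:4](C)=[C:7]=O.Fc1cc(F)cc([CH:1]=[O:8])c1>>CC[C@@:4]1(C)[C:7](=O)[O:8][C@H:1]1c1cc(F)cc(F)c1`.

The step drawn here, read from left to right, is a [2+2] cycloaddition of a ketene with a carbonyl compound to a beta-lactone.

The ring in the drawn product has four atoms. C4-C1 forms and C7-O8 forms. C4-C7 drops to a single bond, and C1-O8 drops to a single bond. In the product, C7 keeps its own oxygen as the lactone carbonyl, O8 is the ring oxygen, and C4 still holds its ethyl and methyl groups.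

The forecaster reasoned that the oxygen on C7 would drain electron density and leave C7 positive. It thought that C4 would be the nucleophilic end of the ketene. The forecaster reasoned that O8 would be the nucleophilic site of the aldehyde and that C1 would be the electrophilic one. The forecaster expected O8 to meet C7 at first contact, and it expected C7-O8 to form ahead of C4-C1. The forecaster reasoned that the two fluorines would make C1 a better acceptor for C4 and O8 a poorer donor toward C7. It thought these two effects would largely cancel. The forecaster assumed that the alkyl groups on C4 would help the closure of C4-C1 only in part. The forecaster expected the separated charge to be poorly stabilised with no catalyst and no polar medium. The forecaster inferred a barrier height from these effects. The forecaster pictured a transition state near the midpoint of the path, with both bonds partly made. It expected one stage through a single saddle point, with no zwitterionic plateau along the way.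

Now the calculation. Barriers are counted from the complex of the two partners; unless something else is named they are given in electronic energy, in the gas phase, at B3LYP-D3(BJ)/def2-SVP. By bond order is meant the Wiberg bond order in the IAO basis, by charge the IAO charge.

The place to look is the pair of contacts between the two partners, up at the top of the climb. 26% into the stretch of the path in which the bonds change, the electronic energy at B3LYP-D3(BJ)/def2-SVP in the gas phase stands at 27.9 kcal/mol above the complex of the two partners; C4-C1 is 2.35 Å long (bond order 0.26), C7-O8 is 1.86 Å long (0.37).

Where does the transition state lie? The transition state comes at 27% of the stretch of the path in which the bonds change. The blind forecast that the transition state would be central does not hold: judged by how far the bond changes have come, the transition state is early.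

How high is that pass? The climb comes out as a 27.9 kcal/mol barrier in electronic energy above the complex of the two partners at B3LYP-D3(BJ)/def2-SVP in the gas phase. Beside it stands a 30.7 kcal/mol barrier in electronic energy above the complex of the two partners at ωB97M-V/def2-TZVP//B3LYP-D3(BJ)/def2-SVP in the gas phase. The blind forecast of 30.0 kcal/mol for the barrier in electronic energy above the complex of the two partners at B3LYP-D3(BJ)/def2-SVP in the gas phase came out 2.1 kcal/mol too high.

Does the climb run in one go or in parts? The blind forecast that the path would run in one stage holds: the path has a single stage.

Do the two new bonds change together or one after the other? C7-O8 reaches half of its change at 32% of the stretch of the path in which the bonds change, and C4-C1 reaches half of its change at 41% of that stretch. The blind forecast that C7-O8 would change before C4-C1 along the path has the numbers leaning in its favour: they put C7-O8 ahead, though not by enough on every measure for a firm call.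

What do the two contacts look like where that stretch of the path closes? 100% into the stretch of the path in which the bonds change, the electronic energy at B3LYP-D3(BJ)/def2-SVP in the gas phase stands at 7.3 kcal/mol below the complex of the two partners; C4-C1 is 1.62 Å long (bond order 0.90), C7-O8 is 1.39 Å long (0.98).

At 100% of that stretch the path is not yet at its end: the energy there lies 16.3 kcal/mol above the minimum at the product end of the path. The calculation gives a reaction energy in electronic energy between the minima at the two ends of the path at B3LYP-D3(BJ)/def2-SVP in the gas phase that comes to -23.6 kcal/mol.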